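How high is the barrier for this turn? I have only a structure to go on. I go to the drawing first.

`c12[cH:3][c:6](-[c:4]3[c:8]([cH:7]c4oc(c(C(=O)NC)c4[cH:5]3)-c3ccc(F)cc3)[N:12]([CH3:10])S(=O)(=O)C)[c:1](cc1nnn(c2=O)Cc1ccc(cc1)F)[CH3:9]`

I read it from the middle outward. The single bond C4-C6 joins a benzene ring to another benzene ring. The ring holding C4 is fused to a furan, and that furan carries a fluorophenyl group and a methyl amide. The ring holding C6 is fused to a triazinone, whose ring nitrogen carries a fluorobenzyl group. No bond forms or breaks: this is a biaryl-type turn through the plane. Now I list the atoms that must pass each other. Next to the axis, C1 bears a methyl group, C3 bears a hydrogen, C8 bears a nitrogen substituent and C5 bears a hydrogen. The nitrogen N12 holds a methyl group and a methanesulfonyl group. The group joined through C8-N12 turns as well. The fluorophenyl, amide and fluorobenzyl groups lie far from the bond, and I set them aside. I take my numbers from one place. The energies and structures stem from OrbMol v2, which is a neural network potential.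

The drawing leaves questions open. Which way does the ring go round? How far must the twist travel? Which contact sets the top? Where does the step end, and what does it cost?

Going through the plane brings C8 past C3 and C5 past C1. I follow the shape along the path. At the top of the barrier the twist about C4-C6 comes to 1°; it is about 65° in the starting form and about 60° in the final form. The torsion C8-C4-C6-C1 is -179° at the top of the barrier. Now I read the contacts. At the top of the barrier, where C8 meets C3, N12···H3 is down to 2.00 Å. At the top of the barrier, where C5 meets C1, H5···H9 is down to 1.87 Å. An angle remains to read. The angle C5-C4-C6 reads 119° at the top of the barrier, against 120° in the starting form and 120° in the final form. I note where these numbers come from. The potential aims to copy ωB97M-V in def2-TZVPD.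

Now I turn to the energies. The measure is gas-phase electronic energy, from the starting minimum. The turn costs a barrier of 16.1 kcal/mol. A single starting conformer lies behind the barrier. The step ends 1.3 kcal/mol above its start. I also write down a barrier of 14.8 kcal/mol for the way back. The passage with C8 facing C1 was not computed.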